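The ring of atoms in which the bonds change can be read off the reaction as drawn: `O=[N+]([O-])/[CH:4]=[CH:8]/[CH:1]=[CH2:7].Fc1cccc(C[CH:9]=[O:3])c1>>O=[N+]([O-])[C@H:4]1[CH:8]=[CH:1][CH2:7][O:3][C@H:9]1Cc1cccc(F)c1`. At the saddle point the reacting atoms C4, C8, C1, C7, O3 and C9 form a ring of six atoms, and the shape of the transition state is endo.

In `[CH2:7]=[CH:1]/[CH:8]=[CH:4]/[N+](=O)[O-]` the four carbons C4, C8, C1 and C7 make up a chain, with double bonds at C4-C8 and C1-C7 and a single bond at C8-C1. C4 carries the nitro group, and C7 is a methylene end. In `[O:3]=[CH:9]Cc1cccc(F)c1` a double bond joins C9 to O3, and a methylene group links C9 to the fluorinated benzene ring.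

Two bonds form: C4-C9 and C7-O3. C9-O3 drops to a single bond, as do C4-C8 and C1-C7, while C8-C1 rises to a double bond. The product as drawn is a six-membered ring with one oxygen in it, and the nitro group and the fluorinated benzyl group stand on neighbouring ring carbons.

As drawn, from left to right, this step is a hetero-Diels-Alder reaction of a diene with a heterodienophile.

The saddle point and the minima on both sides were optimised at B3LYP-D3(BJ)/def2-SVP, and every other level in this discussion is a single point on those structures. How high is the barrier at the level of the optimisation? How far does that number differ when the functional is exchanged, and when the basis set is exchanged? What becomes of the reaction energy at each level?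

The level is B3LYP-D3(BJ)/def2-SVP in the gas phase, the energies are given in electronic energy and a barrier is counted from the separated molecules, unless something else is named.

For this step the calculation arrives at a barrier of 13.6 kcal/mol at B3LYP-D3(BJ)/def2-SVP in the gas phase, in electronic energy, above the separated molecules. The two sides of the reaction are separated by a -27.0 kcal/mol reaction energy at B3LYP-D3(BJ)/def2-SVP in the gas phase, in electronic energy, between the separate, relaxed molecules of the two sides.

The first single point exchanges the functional and keeps the basis set. The saddle point now stands at a barrier of 12.0 kcal/mol at PBE0-D3(BJ)/def2-SVP//B3LYP-D3(BJ)/def2-SVP in the gas phase, in electronic energy, above the separated molecules. From B3LYP-D3(BJ)/def2-SVP to PBE0-D3(BJ)/def2-SVP//B3LYP-D3(BJ)/def2-SVP the barrier, counted from the separated molecules, falls by 1.6 kcal/mol; both barriers are in electronic energy in the gas phase. The two sides now stand apart by a -35.3 kcal/mol reaction energy at PBE0-D3(BJ)/def2-SVP//B3LYP-D3(BJ)/def2-SVP in the gas phase, in electronic energy, between the separate, relaxed molecules of the two sides.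

The second single point keeps that functional and exchanges the basis set. Here the saddle point comes out with a barrier of 17.1 kcal/mol at PBE0-D3(BJ)/def2-TZVP//B3LYP-D3(BJ)/def2-SVP in the gas phase, in electronic energy, above the separated molecules. From B3LYP-D3(BJ)/def2-SVP to PBE0-D3(BJ)/def2-TZVP//B3LYP-D3(BJ)/def2-SVP the barrier, counted from the separated molecules, rises by 3.5 kcal/mol; both barriers are in electronic energy in the gas phase. For the two sides this single point yields a -28.2 kcal/mol reaction energy at PBE0-D3(BJ)/def2-TZVP//B3LYP-D3(BJ)/def2-SVP in the gas phase, in electronic energy, between the separate, relaxed molecules of the two sides.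

The third single point returns to the first basis set and brings in a third functional. On the same structures the saddle point is assigned a barrier of 17.0 kcal/mol at ωB97X-D/def2-SVP//B3LYP-D3(BJ)/def2-SVP in the gas phase, in electronic energy, above the separated molecules. From B3LYP-D3(BJ)/def2-SVP to ωB97X-D/def2-SVP//B3LYP-D3(BJ)/def2-SVP the barrier, counted from the separated molecules, rises by 3.4 kcal/mol; both barriers are in electronic energy in the gas phase. The two sides of the step are then assigned a -32.9 kcal/mol reaction energy at ωB97X-D/def2-SVP//B3LYP-D3(BJ)/def2-SVP in the gas phase, in electronic energy, between the separate, relaxed molecules of the two sides.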